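Exam question: for the step `C/[C:2]([CH3:6])=[O+:4]/[O-:1]>>C[C:2](=[CH2:6])[O:4][OH:1]`, where on its path does the transition state lie, how high is the barrier, and what is the energy of the step as a whole?

Answer: start at the reactant end, `C[C:2]([CH3:6])=[O+:4][O-:1]`. The carbon C2 carries two methyl groups, and the labels mark one of them: its carbon is C6, and one of its three hydrogens is H6. C2 is also double-bonded to O4, which bears a formal positive charge, and O4 is singly bonded to the end oxygen O1, which bears a formal negative charge. O1 has no hydrogen at this end of the path. As drawn, from left to right, this step is a 1,4-shift of a hydrogen from the syn alkyl group of a carbonyl oxide to its end oxygen.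

At the other end stands `[CH2:6]=[C:2](C)[O:4][OH:1]`. There C2 keeps its unlabelled methyl group, C6 has two hydrogens, O4 is singly bonded to C2 and to O1, the former H6 is bonded to O1, and neither oxygen carries a formal charge. Reading the two drawings against each other gives the bond changes. H6-C6 breaks and H6-O1 forms. C6-C2 rises to a double bond, and C2-O4 drops to a single bond.

Throughout, energies are given in electronic energy at B3LYP-D3(BJ)/def2-SVP in the gas phase, unless something else is named, and a barrier is counted from the minimum at the reactant end of the path. Likewise, the charges are IAO charges and the bond orders are of Wiberg's kind, in the IAO basis.

Where does the transition state lie? The transition state comes at 36% of the stretch of the path in which the bonds change. How far have the bond changes come at that point? Judged by how far the bond changes have come, the transition state is central. What do H6-O1 and H6-C6 look like there? 36% into the stretch of the path in which the bonds change, the electronic energy at B3LYP-D3(BJ)/def2-SVP in the gas phase stands at 16.2 kcal/mol above the minimum at the reactant end of the path; H6-O1 is 1.36 Å long (bond order 0.37), H6-C6 is 1.34 Å long (0.51).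

How high is the barrier? In the calculation the climb comes out as a barrier of 16.2 kcal/mol in electronic energy above the minimum at the reactant end of the path at B3LYP-D3(BJ)/def2-SVP in the gas phase. Beside it stands a barrier of 16.0 kcal/mol in electronic energy above the minimum at the reactant end of the path at ωB97M-V/def2-TZVP//B3LYP-D3(BJ)/def2-SVP in the gas phase. The path runs in one stage.

The bonds to read next are once more H6-O1 and H6-C6. 94% into the stretch of the path in which the bonds change, the electronic energy at B3LYP-D3(BJ)/def2-SVP in the gas phase stands at 7.8 kcal/mol below the minimum at the reactant end of the path; H6-O1 is 0.99 Å long (bond order 0.80), H6-C6 is 1.98 Å long (0.05). At 94% of that stretch the path is not yet at its end: the energy there lies 7.1 kcal/mol above the minimum at the product end of the path. The step as a whole has a -14.9 kcal/mol reaction energy in electronic energy between the minima at the two ends of the path at B3LYP-D3(BJ)/def2-SVP in the gas phase.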